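Student: How high is the barrier for the step that takes `[H]/N=C/CC1ON1C` to `[H]/N=C/N(C)OC=C`, and what does its transition state look like?

Tutor: Let us begin with what the forecaster could see, and what not. It had the two drawn structures, the list of bonds that change, and the names of the method and the medium. It had no number from the calculation.

The structures are yours to read too. In the reactant `[H]/N=[CH:3]/[CH2:7][CH:9]1O[N:2]1C` a three-membered ring is made of C9, an oxygen atom and N2. N2 carries a methyl group. C9 carries the methylene carbon C7, and C7 carries the imine carbon C3. In the product `[H]/N=[CH:3]/[N:2](C)O[CH:9]=[CH2:7]` C3 is bonded to N2, the oxygen atom joins N2 to C9, and C9 and C7 make up a vinyl group. Between the two pictures C3-C7 breaks, N2-C9 breaks, N2-C3 forms, and C9-C7 rises to a double bond. The reacting atoms N2, C3, C7 and C9 form a ring of four atoms at the transition state.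

The forecaster reasoned that opening the three-membered ring would release energy and would help the step. It reasoned that a transfer of carbon within four centres would be costly, since the migrating carbon would have to bridge two atoms at once with poor overlap. The forecaster thought that the imine double bond next to C3 could spread charge during the transfer, and that the methyl group could make N2 a somewhat better nucleophile. The forecaster judged that the barrier would be the balance of these influences. For the saddle point the forecaster expected N2-C3 to be long for a bond that forms. It expected N2-C9 to be breaking and stretched beyond its ring value. The forecaster pictured bond making and bond breaking as about equally advanced, and it guessed a central transition state.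

Now to the calculation, with the geometry ahead of the energies. At the saddle point the calculation gives C3-C7 at 2.15 Å and N2-C9 at 1.52 Å and N2-C3 at 1.55 Å at the transition state. On the two bonds to nitrogen: N2-C9 at the transition state, 1.52 Å, and N2-C3, 1.55 Å, are about the same. To say how far each bond has changed we need a convention: charges are IAO charges and bond orders are Wiberg bond orders in the IAO basis, at B3LYP-D3(BJ)/def2-SVP on the data set's geometries. The calculation gives a bond order of 0.40 for C3-C7 at the transition state, a bond order of 0.74 for N2-C9 and a bond order of 0.81 for N2-C3. For the carbon-carbon bond of the vinyl group the calculation gives a bond order of 1.16 for C9-C7. As shares of the whole change: C3-C7 stands at 60% of its change in bond order, N2-C9 stands at 24% of its change in bond order, and N2-C3 stands at 69% of its change in bond order. On the ring bond against the other two: C3-C7 is further along than N2-C9 at the transition state, and at the transition state, N2-C9 is less advanced than N2-C3. By these shares bond making runs ahead of bond breaking overall, whereas the forecaster had pictured them as about equally advanced. Over all three: the three forming and breaking bonds have made 51% of their change in bond order on average at the transition state. For the charges the calculation gives a charge of 0.12 e on C3 and a charge of 0.13 e on N2. It also gives a charge of 0.21 e on C9 and a charge of -0.53 e on C7.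

For the energies one convention comes in: barriers are counted from the reactant as the data set optimised it on its own; unless something else is named they are given in electronic energy, in the gas phase, at B3LYP-D3/TZVP. The RGD1 data set reports no path followed from this saddle point at a DFT level; it assigned the saddle point to this reaction with a trained classifier; the energies, at B3LYP-D3/TZVP, are the set's own, and the bond orders and charges are ours, at B3LYP-D3(BJ)/def2-SVP on the set's geometries. The data set lists this step in the opposite direction: the side told here as the reactant is the one that it lists as the product, and the barrier told here is counted from the data set's own energies of the saddle point and of that side. The calculation gives a barrier of 69.8 kcal/mol in electronic energy at B3LYP-D3/TZVP in the gas phase (above the reactant as the data set optimised it on its own). The calculation also gives a reaction energy in electronic energy at B3LYP-D3/TZVP in the gas phase (between the molecules of the two sides, each as the data set optimised it on its own) that comes to -6.9 kcal/mol. For the back reaction it gives a reverse barrier of 76.7 kcal/mol in electronic energy at B3LYP-D3/TZVP in the gas phase (above the product as the data set optimised it on its own).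

That leaves the verdicts, item by item. On the barrier: the blind forecast of 38.0 kcal/mol for the barrier in electronic energy at B3LYP-D3/TZVP in the gas phase (above the reactant as the data set optimised it on its own) lies 31.8 kcal/mol under the calculated value. On the breaking ring bond: the blind forecast of 1.95 Å for N2-C9 at the transition state is 0.43 Å longer than the calculated value. On the new bond to nitrogen: the forecast of 2.05 Å for N2-C3 is 0.50 Å longer than the calculated value. On the look of the transition state: the blind forecast that the transition state would be central holds: the transition state is central.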